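How does a methyl ketone hand its own methyl group a hydrogen from the carbon next door, and what does that cost? We draw the reactant, `O=C[CH2:2][C:6](=O)[CH3:1]`. C6 is the ketone carbon; it carries the methyl carbon C1 on one side and C2 on the other. C2 holds H2 and also bears the aldehyde group. On the product side we have methane, `[CH4:1]`, and the ketene `O=C[CH:2]=[C:6]=O`.

Let us read off the bookkeeping. C1-H2 forms. C2-H2 breaks, and C1-C6 breaks. C6-C2 rises to a double bond. The reacting atoms C1, C6, C2 and H2 close a ring of four atoms at the transition state. What we want to know is where H2 sits between its two carbons, and how much of the bond to the methyl group remains.

The data set of Grambow, Pattanaik and Green reports no path followed down from this saddle point; it checked that the motion of the imaginary mode fits the bonds that change. The saddle point and the energies at B97-D3/def2-mSVP are the set's: electronic energies in the gas phase, each side as the set optimised it, the molecules of a side together as one complex. Ours, at B3LYP-D3(BJ)/def2-SVP on the set's geometries, are the bond orders (Wiberg, IAO basis), the IAO charges and any energy named at that level.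

We begin with the geometry, where the saddle point shows C1-H2 at 1.47 Å and C2-H2 at 1.56 Å and C1-C6 at 1.83 Å at the transition state. For reference, the optimised structures have C2-H2 at 1.10 Å in the reactant and C1-C6 at 1.52 Å. Which of the two breaking bonds holds on to its electrons? On that point, the bond order of C1-C6 at the transition state, 0.57, is larger than that of C2-H2, 0.28. Next we look at the hydrogen and its new partner, which share a bond order of 0.27 for C1-H2 at the transition state. How do the two bonds to H2 compare in progress? Here C2-H2 has made 70% of its change in bond order, and C1-H2 has made 27% of its change in bond order. In the calculation, at the transition state, C2-H2 is further along than C1-H2. Does H2 carry charge in this ring? The charges give 0.16 e on H2 in the reactant and 0.30 e on H2 at the transition state. And the methyl carbon that receives it? We find -0.44 e on C1 in the reactant and -0.51 e on C1 at the transition state.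

Which side does the saddle point look like? Overall, on average the three forming and breaking bonds stand at 47% of their change in bond order, and this is a central transition state.

Now the energies. How high is the climb? The data set has a 78.5 kcal/mol barrier above the reactant. How do the two sides compare? For that we have a reaction energy of 10.8 kcal/mol. For the way back, methane adding to the ketene, there is a reverse barrier above the products' complex that comes to 67.7 kcal/mol.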